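`COC(=O)[C:1]#[N+:9][S-:8].C[C:5](C)=[CH:7]OC(F)(F)F`

We have two new bonds to make on this board, C1-C7 and S8-C5, in the step that we write as `COC(=O)[C:1]#[N+:9][S-:8].C[C:5](C)=[CH:7]OC(F)(F)F>>COC(=O)[C:1]1=[N:9][S:8][C:5](C)(C)[C@H:7]1OC(F)(F)F`. Neither partner loses an atom: everything on the left turns up on the right.

Let us go through the left side slowly. In `COC(=O)[C:1]#[N+:9][S-:8]` C1 holds the ester group and is drawn triple to N9, N9 carries the formal plus charge, and S8, bonded to N9, carries the formal minus charge. In `C[C:5](C)=[CH:7]OC(F)(F)F` the double bond runs between C5 and C7. C5 bears two methyl groups; C7 bears one hydrogen and the trifluoromethoxy group.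

On the right, C1 is bonded to C7 and S8 is bonded to C5. C7-C5 drops to a single bond, and C1-N9 is drawn double. The molecule on the right contains a five-membered ring. Going round that ring we meet C1, N9, S8, C5 and C7, and the new bond C1-C7 closes it. The ester group, the two methyl groups and the trifluoromethoxy group are carried through unchanged as drawn.

The step drawn here, read from left to right, is a 1,3-dipolar cycloaddition of a nitrile sulfide to an alkene.

We fix our terms now. What follows is electronic energy at B3LYP-D3(BJ)/def2-SVP in the gas phase wherever nothing else is named, with each barrier counted from the complex of the two partners. By bond order is meant the Wiberg bond order in the IAO basis, by charge the IAO charge.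

The atoms to watch are C1 with C7 and S8 with C5. 1% into the stretch of the path in which the bonds change, the electronic energy at B3LYP-D3(BJ)/def2-SVP in the gas phase stands at 9.7 kcal/mol above the complex of the two partners; C1-C7 is 2.55 Å long (bond order 0.06), S8-C5 is 3.11 Å long (0.05).

Where on this path does the transition state lie? The transition state lies at 29% of the stretch of the path in which the bonds change. How high is it? We find a barrier in electronic energy above the complex of the two partners at B3LYP-D3(BJ)/def2-SVP in the gas phase that comes to 14.9 kcal/mol. Beside that number stands a barrier in electronic energy above the complex of the two partners at ωB97M-V/def2-TZVP//B3LYP-D3(BJ)/def2-SVP in the gas phase that comes to 17.6 kcal/mol. How far have the bond changes come there? Judged by how far the bond changes have come, the transition state is early. Along the path the bonds change in one stage.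

We go on to C1-C7 and S8-C5 at a further point of the stretch, and we keep our eyes on the two distances and the two bond orders. 50% into the stretch of the path in which the bonds change, the electronic energy at B3LYP-D3(BJ)/def2-SVP in the gas phase stands at 7.4 kcal/mol above the complex of the two partners; C1-C7 is 1.85 Å long (bond order 0.68), S8-C5 is 2.73 Å long (0.48).

At 50% of that stretch the path is not yet at its end: the energy there lies 42.0 kcal/mol above the minimum at the product end of the path. In the calculation the step carries a -34.6 kcal/mol reaction energy in electronic energy between the minima at the two ends of the path at B3LYP-D3(BJ)/def2-SVP in the gas phase. With the geometries unchanged, a better level, ωB97M-V/def2-TZVP, gives this step a reaction energy of -45.7 kcal/mol.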